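The diene in this case is `C=CC(=C)S(C)(=O)=O`, and its labelled form `CS(=O)(=O)[C:6]([CH:4]=[CH2:5])=[CH2:7]` places the methylsulfonyl group on C6, an inner carbon of the diene. C6 is bonded directly to the methylene end C7. The other end, C5, lies beyond C4, which carries one hydrogen and no substituent. The dienophile is `C=C(Br)C=O`, labelled `O=C[C:8](Br)=[CH2:3]`. Its two alkene carbons are of two kinds: C8 bears both the bromine and the formyl group, while C3 is a bare methylene.

Two bonds form, and the partners can be paired in two ways. On the para paths, C5-C8 forms and C7-C3 forms, as in `CS(=O)(=O)[C:6]([CH:4]=[CH2:5])=[CH2:7].O=C[C:8](Br)=[CH2:3]>>CS(=O)(=O)[C:6]1=[CH:4][CH2:5][C@:8](Br)(C=O)[CH2:3][CH2:7]1`. On the meta paths, C5-C3 forms and C7-C8 forms, as in `CS(=O)(=O)[C:6]([CH:4]=[CH2:5])=[CH2:7].O=C[C:8](Br)=[CH2:3]>>CS(=O)(=O)[C:6]1=[CH:4][CH2:5][CH2:3][C@@:8](Br)(C=O)[CH2:7]1`. In both pairings C4-C6 rises to a double bond, C5-C4 drops to a single bond, C6-C7 drops to a single bond, and the bond between C3 and C8 drops to a single bond. In the para product `CS(=O)(=O)[C:6]1=[CH:4][CH2:5][C@:8](Br)(C=O)[CH2:3][CH2:7]1`, C8 is bonded to C5. In the meta product `CS(=O)(=O)[C:6]1=[CH:4][CH2:5][CH2:3][C@@:8](Br)(C=O)[CH2:7]1`, C8 is bonded to C7, one atom away from the sulfonyl-bearing C6. Each pairing comes in an endo and an exo form with the same bonds changing, which makes four paths from the same two molecules. On every path the reacting atoms form a ring of six atoms at the transition state, with the diene s-cis.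

The forecaster reasoned that the meta paths would bring C8 onto C7 beside the sulfonyl group, and that this should raise both meta transition states. To the forecaster, the orbital polarization should point the same way. The forecaster judged that the contact of an endo aldehyde with the diene would be weak, and that the bromine would gain from its own contact with the diene. The forecaster expected that the exo paths would edge out the endo ones within each pairing, and that the gap between para and meta would exceed the gap between exo and endo.

Energies are given in electronic energy at ωB97M-V/def2-TZVP//B3LYP-D3(BJ)/def2-SVP in the gas phase, unless something else is named, and a barrier is counted from the separated molecules. On the four barriers: the blind forecast that the barriers would rise in the order the exo para path, the endo para path, the exo meta path and the endo meta path does not hold: in rising order of the barrier in electronic energy above the separated molecules at ωB97M-V/def2-TZVP//B3LYP-D3(BJ)/def2-SVP in the gas phase: the endo para path, 12.9 kcal/mol, and the endo meta path, 13.2 kcal/mol, about the same; the exo meta path, 14.8 kcal/mol, and the exo para path, 15.2 kcal/mol, about the same.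

Between the two endo paths, the barrier in electronic energy above the separated molecules at ωB97M-V/def2-TZVP//B3LYP-D3(BJ)/def2-SVP in the gas phase of the endo para path and that of the endo meta path lie 0.3 kcal/mol apart, which counts as about the same. The endo para path and the endo meta path lie too close to name a winner. Set against the endo para path, the barrier in electronic energy above the separated molecules at ωB97M-V/def2-TZVP//B3LYP-D3(BJ)/def2-SVP in the gas phase of the exo para path lies 2.3 kcal/mol above that of the endo para path. For the other exo path, the barrier in electronic energy above the separated molecules at ωB97M-V/def2-TZVP//B3LYP-D3(BJ)/def2-SVP in the gas phase of the exo meta path lies 1.9 kcal/mol above that of the endo para path. Across the series the calculation gives a range of 2.3 kcal/mol between the lowest and the highest value of the barrier in electronic energy above the separated molecules at ωB97M-V/def2-TZVP//B3LYP-D3(BJ)/def2-SVP in the gas phase in the series.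

For the transition states themselves, the charges are IAO charges and the bond orders are of Wiberg's kind, in the IAO basis, at B3LYP-D3(BJ)/def2-SVP. The transition state is early in all four paths. Each path can be followed through its two forming bonds. On the para side, C7-C3 has made 50% of its change in bond order at the transition state of the endo para path, and C5-C8 has made 14% of its change in bond order. At the transition state of the endo para path, C7-C3 is further along than C5-C8. In the exo partner, C7-C3 has made 48% of its change in bond order at the transition state of the exo para path, and C5-C8 has made 19% of its change in bond order. At the transition state of the exo para path, C7-C3 is further along than C5-C8.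

On the meta side the labels change over, with C5-C3 and C7-C8 as the forming bonds. Here C5-C3 has made 48% of its change in bond order at the transition state of the endo meta path, and C7-C8 has made 18% of its change in bond order. At the transition state of the endo meta path, C7-C8 is less advanced than C5-C3. For the exo form, C5-C3 has made 46% of its change in bond order at the transition state of the exo meta path, and C7-C8 has made 22% of its change in bond order. At the transition state of the exo meta path, C5-C3 is further along than C7-C8.

The carbon bearing the bromine and the formyl group can be compared across the paths. The endo paths show a charge of -0.12 e on C8 at the transition state of the endo para path and a charge of -0.13 e on C8 at the transition state of the endo meta path. The exo paths show a charge of -0.11 e on C8 at the transition state of the exo para path and a charge of -0.11 e on C8 at the transition state of the exo meta path.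

The products can be compared as well: in rising order of the reaction energy in electronic energy between the separate, relaxed molecules of the two sides at ωB97M-V/def2-TZVP//B3LYP-D3(BJ)/def2-SVP in the gas phase: the endo meta path, -53.3 kcal/mol, and the exo meta path, -53.3 kcal/mol, and the endo para path, -53.0 kcal/mol, and the exo para path, -53.0 kcal/mol, about the same.

The level of the geometries gives a second set of barriers. The endo paths come to a barrier of 4.5 kcal/mol in electronic energy above the separated molecules at B3LYP-D3(BJ)/def2-SVP in the gas phase on the endo para path and a barrier of 4.8 kcal/mol in electronic energy above the separated molecules at B3LYP-D3(BJ)/def2-SVP in the gas phase on the endo meta path. The exo paths come to a barrier of 7.5 kcal/mol in electronic energy above the separated molecules at B3LYP-D3(BJ)/def2-SVP in the gas phase on the exo para path and a barrier of 7.1 kcal/mol in electronic energy above the separated molecules at B3LYP-D3(BJ)/def2-SVP in the gas phase on the exo meta path.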